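`COC(=O)[C:5]#[N+:1][N-:9]C.c1coc(C[C:8]#[CH:7])n1`

Bonds to make: C5-C7 and N9-C8, in the reaction as drawn, `COC(=O)[C:5]#[N+:1][N-:9]C.c1coc(C[C:8]#[CH:7])n1>>COC(=O)[c:5]1[n:1][n:9](C)[c:8](Cc2ncco2)[cH:7]1`. As drawn, from left to right, this step is a 1,3-dipolar cycloaddition of a nitrile imine to an alkyne. The nitrile imine is a three-atom chain of C5, N1 and N9, with a formal plus charge on N1 and a formal minus charge on N9. C5 carries a methyl ester group and N9 carries a methyl group. The alkyne is a terminal one: C7 is its end carbon and carries a hydrogen, while C8 is its inner carbon and carries a methylene group leading to an oxazole ring. The product side is one molecule, a pyrazole whose five ring atoms run C5, N1, N9, C8, C7. C5-C7 joins the ester-bearing carbon of the nitrile imine to the hydrogen-bearing carbon of the alkyne. N9-C8 joins the methyl-bearing nitrogen to the alkyne carbon with the methylene group. The regiochemistry as drawn puts the methyl group on N9 next to the methylene group on C8, and the ester group on C5 next to the hydrogen on C7. As drawn, no bond breaks outright. C5-N1 is a triple bond on the left and a double bond in a Kekulé drawing of the ring on the right. C7-C8 is a triple bond in the alkyne and a double bond in that same drawing. The formal charges on N1 and N9 are gone on the product side. Both reaction energies are taken between the separate, relaxed molecules of the two sides, the reactant side's energy being taken off the product side's; the class is one in which two molecules become one; a single level serves throughout, B3LYP-D3(BJ)/def2-SVP in the gas phase, for geometries and harmonic frequencies too. For this step the calculation gives a reaction energy of -117.2 kcal/mol in electronic energy and of -111.1 kcal/mol with zero-point energy: its correction is +6.1 kcal/mol. Every vibration keeps some energy even at absolute zero, its zero-point energy; one molecule made from two has more vibrations than the two had together. Taking every class together, over 22,029 computed steps in which two molecules become one, none larger than 28 non-hydrogen atoms, around a median of +4.5 kcal/mol, four in five of the corrections lie from +3.4 kcal/mol to +5.6 kcal/mol; for a step whose class is not counted, that gives: electronic reaction energy plus 4.5 kcal/mol, margin 1.1 kcal/mol. That margin comes from the classes counted, most of them cycloadditions, and holds less often outside them. +5.8 kcal/mol is the median correction of 384 counted steps of this one class; four in five of them lie from +5.3 kcal/mol to +7.0 kcal/mol; this step's own correction lies inside that range. The reaction energy with zero-point energy of a further step of this class is estimated by its electronic reaction energy plus 5.8 kcal/mol, the margin being 1.2 kcal/mol (how far that range reaches from its median); the two margins come from how far the corrections scatter; the error of the level itself is in neither. Here the rule by the count of molecules yields -112.7 kcal/mol and the calculation -111.1 kcal/mol: a gap of 1.6 kcal/mol, outside that rule's margin of 1.1 kcal/mol. By the class's median, -117.2 kcal/mol plus 5.8 kcal/mol, the estimate for this step is -111.4 kcal/mol: a gap of 0.3 kcal/mol to the computed -111.1 kcal/mol, inside the class's margin of 1.2 kcal/mol; on this step the class's rule is the closer of the two.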